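Two new bonds have to be made in `Clc1cccc([C:3]([CH:8]=[C:1]=[O:6])=[O:2])c1.C1C[C:9](=[O:10])C1>>Clc1cccc([C:3]2=[CH:8][C:1](=[O:6])[O:10][C:9]3(CCC3)[O:2]2)c1`, O2-C9 and C1-O10, and nothing on either side breaks outright; every other change is one of bond order. The left-hand partner is an acyl ketene. C3 carries a meta-chlorophenyl ring and the carbonyl oxygen O2, and a single bond joins it to C8, the ketene carbon that bears one hydrogen; C8 is doubly bonded to C1, and C1 is doubly bonded to O6. The right-hand partner is cyclobutanone, whose carbonyl carbon C9 belongs to a four-membered ring and carries O10.

Reading along the chain O2, C3, C8, C1 gives four atoms with a double bond at each end and a single bond in the middle. C9 and O10 add a two-atom unit with one double bond. Joining the ends of the chain to the ends of that unit closes a ring of six atoms: O2, C3, C8, C1, O10 and C9, in that sequence. The double bonds as drawn are then redistributed. C3-C8 rises to a double bond, the one carbon-carbon double bond of the new ring, between the aryl-bearing carbon and the carbon with the hydrogen. O2-C3 drops to a single bond, C8-C1 drops to a single bond, and C9-O10 drops to a single bond. C1 keeps O6 as its carbonyl oxygen as drawn and takes on O10 as a third neighbour, so the ketene carbon ends as the carbonyl carbon of a cyclic ester. C9 keeps its two methylene neighbours and O10 and gains O2 as a fourth neighbour, so it stands as the spiro atom shared by the six-membered and the four-membered ring, with two oxygens on it. No hydrogen moves, and no structure on either side carries a formal charge.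

Each number in a solvent rests on single points at the gas-phase geometries, in electronic energy at B3LYP-D3(BJ)/def2-SVP, and is set against the gas phase; the barrier is counted from the complex of the two partners; up to 0.5 kcal/mol counts as about the same. For the joining of the two partners, the calculation gives a barrier of 6.3 kcal/mol in the gas phase. The conductor-like model raises the barrier by 1.1 kcal/mol in acetonitrile and raises it by 0.6 kcal/mol in toluene. SMD raises the barrier by 0.5 kcal/mol in acetonitrile and raises it by 0.1 kcal/mol in toluene: both count as about the same as in the gas phase. The two continuum models part most for acetonitrile: SMD gives a barrier 0.6 kcal/mol lower than the conductor-like model. By charge is meant the IAO charge. The labelled atoms are, as drawn, the ketene carbons C1 and C8 with the oxygen O6, the acyl carbon C3 with its oxygen O2, and the ketone carbon C9 with its oxygen O10; at them O2-C9 and C1-O10 form, C3-C8 rises to a double bond, and O2-C3, C8-C1 and C9-O10 drop to single bonds. Signs aside, the labelled atoms bear about as much charge at the transition state as at the reactant end of the path. Of every 100 steps computed alike whose labelled atoms bear about as much charge, signs aside, at the transition state, acetonitrile in the conductor-like model lowers the barrier in 47, leaves it about the same in 35 and raises it in 18: this step is one of the 18 with the higher barrier; in SMD acetonitrile leaves this step's barrier about the same.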